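`C=C[C:7]#[N+:1][O-:3].C/[CH:9]=[CH:8]/C=O`

C7-C8 forms, O3-C9 forms, C7-N1 drops to a double bond and C8-C9 drops to a single bond, and these changes make up the reaction `C=C[C:7]#[N+:1][O-:3].C/[CH:9]=[CH:8]/C=O>>C=C[C:7]1=[N:1][O:3][C@@H:9](C)[C@@H:8]1C=O`. The molecule that supplies C7, N1 and O3 is `C=C[C:7]#[N+:1][O-:3]`, an unbranched chain in which N1 stands between C7 and O3. N1 bears a formal positive charge, and O3, bound to N1 alone, bears a formal negative charge. C7 carries a vinyl group, which has a carbon-carbon double bond of its own; neither carbon of that group is among the labelled atoms. The other molecule, `C/[CH:9]=[CH:8]/C=O`, is crotonaldehyde. Its carbon-carbon double bond joins C8 and C9, and each of these two atoms carries one hydrogen. C9 bears a methyl group and C8 bears a formyl group, and the two groups stand trans across the double bond as drawn. The two molecules combine with no atom lost, and all ten non-hydrogen atoms reappear in the product `C=C[C:7]1=[N:1][O:3][C@@H:9](C)[C@@H:8]1C=O`. Its ring has five members, in the sequence C7, N1, O3, C9, C8, and closes between C8 and C7. N1 and O3 stand side by side in this ring, carry no formal charge and bear no substituent. The vinyl group stays on C7, now a ring carbon. The formyl group stays on C8, the ring neighbour of C7. The methyl group stays on C9, the ring carbon bound to O3. C8 and C9 each keep their hydrogen, and both are drawn as stereocentres with a defined configuration.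

As drawn, this reaction is a 1,3-dipolar cycloaddition of a nitrile oxide to an alkene; a card of that class is counted over 30 such reactions that we have computed ourselves, each with a path that joins its two ends; all of them pair a nitrile oxide with an (E)-1,2-disubstituted alkene, come from parent structures in which the group on the nitrile oxide's carbon and the (E) group across the double bond from the methyl group are varied, and have 9 to 11 non-hydrogen atoms in all. At ωB97M-V/def2-TZVP//B3LYP-D3(BJ)/def2-SVP in the gas phase, all energies are electronic; a barrier counts from the separated molecules. The card's median barrier is 11.7 kcal/mol, and eight of ten of its barriers lie between 8.8 kcal/mol and 14.7 kcal/mol. How far such an estimate carries, the members show: left out in turn and given the median of the others, they are missed by 2.4 kcal/mol on the mean; for 43% of them the estimate lies within two kcal/mol. For this reaction the estimate, the median of the other members, is 11.9 kcal/mol. The barrier from the calculation itself is 10.7 kcal/mol. Among the card's barriers this one lies inside the span that holds eight of ten. The estimate missed by 1.2 kcal/mol, too high; that is smaller than the card's mean error of 2.4 kcal/mol. At the saddle point, for C7-C8 eight of ten of the card's reactions have 2.12 Å to 2.23 Å, the card estimates 2.19 Å, and the calculation gives 2.22 Å; for O3-C9 eight of ten of the card's reactions have 2.19 Å to 2.61 Å, the card estimates 2.39 Å, and the calculation gives 2.21 Å. Judged by how far the bond changes have come, the transition state is early.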